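`Fc1ccc([C:5]#[N+:9][O-:1])cc1.CC/[CH:7]=[CH:8]/C=O`

Two bonds have to be made: C5-C7 forms and O1-C8 forms. They join `Fc1ccc([C:5]#[N+:9][O-:1])cc1`, in which C5, N9 and O1 stand in a row, to `CC/[CH:7]=[CH:8]/C=O`, in which C7 carries the ethyl group and C8 the aldehyde group. None of the drawn bonds breaks outright. C5-N9 drops to a double bond, and C7-C8 drops to a single bond.

What comes out of this? The product is `CC[C@@H:7]1[C:5](c2ccc(F)cc2)=[N:9][O:1][C@H:8]1C=O`. As drawn, it holds a ring made of O1, N9, C5, C7 and C8, with the fluorophenyl group still on C5.

What does the saddle point look like? There the reacting atoms form a ring of five atoms, and the aldehyde's carbonyl group is s-cis to the reacting C7-C8 double bond. The structures of the saddle point and of the minima on both sides were optimised at B3LYP-D3(BJ)/def2-SVP in the gas phase; each further level enters as a single point on those structures.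

How high is the barrier at the level of the geometries? A convention comes ahead of the number: energies are given in electronic energy at B3LYP-D3(BJ)/def2-SVP in the gas phase, unless something else is named, and a barrier is counted from the separated molecules. The calculation finds a barrier in electronic energy above the separated molecules at B3LYP-D3(BJ)/def2-SVP in the gas phase that comes to 7.9 kcal/mol. Across the whole step it finds a -38.5 kcal/mol reaction energy in electronic energy between the separate, relaxed molecules of the two sides at B3LYP-D3(BJ)/def2-SVP in the gas phase.

What does the second level make of the same structures? Here the climb comes out as a barrier in electronic energy above the separated molecules at M06-2X/6-31G(d)//B3LYP-D3(BJ)/def2-SVP in the gas phase that comes to 12.0 kcal/mol. As for the difference, set against B3LYP-D3(BJ)/def2-SVP, M06-2X/6-31G(d)//B3LYP-D3(BJ)/def2-SVP raises the barrier, counted from the separated molecules, by 4.1 kcal/mol, both in electronic energy in the gas phase. The two sides of the equation are separated by a -49.1 kcal/mol reaction energy in electronic energy between the separate, relaxed molecules of the two sides at M06-2X/6-31G(d)//B3LYP-D3(BJ)/def2-SVP in the gas phase.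

And the third level? For the step as a whole the single points yield a -41.2 kcal/mol reaction energy in electronic energy between the separate, relaxed molecules of the two sides at PBE0-D3(BJ)/def2-TZVP//B3LYP-D3(BJ)/def2-SVP in the gas phase. The computed climb is a barrier in electronic energy above the separated molecules at PBE0-D3(BJ)/def2-TZVP//B3LYP-D3(BJ)/def2-SVP in the gas phase that comes to 11.3 kcal/mol. How does that number stand beside the one obtained at the level of the geometries? In the comparison, set against B3LYP-D3(BJ)/def2-SVP, PBE0-D3(BJ)/def2-TZVP//B3LYP-D3(BJ)/def2-SVP raises the barrier, counted from the separated molecules, by 3.4 kcal/mol, both in electronic energy in the gas phase.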